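`COC(=O)[CH:6]=[N+:5]=[N-:1].COC(=O)C[C:4]#[C:2]C`

The diazo carbon C6 carries the one group that differs between the two reactions: a methoxycarbonyl group in one member, an ethyl group in the other. The diazo partners are `COC(=O)C=[N+]=[N-]` and `CCC=[N+]=[N-]`, and both meet the same alkyne, `C[C:2]#[C:4]CC(=O)OC`. On that alkyne C4 bears a methylene group with an ester on it, and C2 bears a methyl group. The reaction of the methoxycarbonyl member is drawn as `COC(=O)[CH:6]=[N+:5]=[N-:1].COC(=O)C[C:4]#[C:2]C>>COC(=O)C[C:4]1=[C:2](C)[N:1]=[N:5][C@@H:6]1C(=O)OC`. C6-C4 forms at the carbon that holds the varied group, and N1-C2 forms at the terminal nitrogen. C6-N5 drops to a single bond, while C4-C2 is drawn triple in the alkyne and double in the product. The product carries a five-membered ring, with a hydrogen and the varied group on its saturated carbon.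

The forecaster reasoned that the filled orbital of the diazo unit would donate into the empty orbital of the alkyne. The forecaster expected the ethyl group to keep that filled orbital high and to leave C6 rich in electrons. The forecaster argued that the ester group would pull density from C6 and would stabilize the diazo reactant by conjugation. The forecaster concluded that the ethyl member would have the lower barrier; it also guessed the size of the gap.

What follows is electronic energy at ωB97M-V/def2-TZVP on geometries from B3LYP-D3(BJ)/def2-SVP in the gas phase, with each barrier counted from the separated molecules, wherever nothing else is named. The blind forecast that the ethyl member would have the lower barrier holds: the barrier in electronic energy above the separated molecules at ωB97M-V/def2-TZVP//B3LYP-D3(BJ)/def2-SVP in the gas phase for the methoxycarbonyl member, 18.3 kcal/mol, is higher than that for the ethyl member, 13.8 kcal/mol. The blind forecast of 5.0 kcal/mol for the gap by which the ethyl member would lie below the other, both barriers taken in electronic energy above the separated molecules at ωB97M-V/def2-TZVP//B3LYP-D3(BJ)/def2-SVP in the gas phase, came out 0.5 kcal/mol too large, which counts as a hit. Set side by side, the barrier in electronic energy above the separated molecules at ωB97M-V/def2-TZVP//B3LYP-D3(BJ)/def2-SVP in the gas phase of the ethyl member lies 4.5 kcal/mol below that of the methoxycarbonyl member.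

The transition states come next. The transition state of the methoxycarbonyl member is s-trans at the ester group on C6. Bond orders are Wiberg bond orders in the IAO basis, at B3LYP-D3(BJ)/def2-SVP. The questions begin at C6-C4, the new bond on the carbon that holds the varied group, and then pass to N1-C2, the new bond at the other end of the diazo unit. The two members are about the same in the mean share of their change in bond order that the two forming bonds have made, the share of its change in bond order that C6-C4 has made and the share of its change in bond order that N1-C2 has made, all at the transition state. As for the position along the path, the transition state is early in both members. On how evenly the two new bonds change, the synchronicity at the transition state of the ethyl member, 0.88, is smaller than that at the transition state of the methoxycarbonyl member, 0.95.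

The step ends at the ring product, and for that end of the path the reaction energy in electronic energy between the separate, relaxed molecules of the two sides at ωB97M-V/def2-TZVP//B3LYP-D3(BJ)/def2-SVP in the gas phase for the methoxycarbonyl member, -51.8 kcal/mol, is higher than that for the ethyl member, -61.1 kcal/mol. Taken on the level of the geometries themselves, the barrier in electronic energy above the separated molecules at B3LYP-D3(BJ)/def2-SVP in the gas phase for the methoxycarbonyl member, 12.9 kcal/mol, is higher than that for the ethyl member, 9.7 kcal/mol.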